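The forecaster thought at once of charge separation, since a neutral ring would have to become a species with a positive nitrogen beside a negative carbon. The reactant `C[N:5]1[CH2:9][C@H]1CO` is a three-membered ring of one nitrogen and two carbons, with a methyl group on N5 and a hydroxymethyl group on the other ring carbon. In the product `C[NH+]1[CH-][C@H]1CO` the ring is still closed. One hydrogen has moved.

Which bonds change? H9 sits on the ring carbon C9 in the reactant. The bond C9-H9 breaks, and the bond N5-H9 forms on the neighbouring ring atom. The three reacting atoms make a ring of three at the transition state.

Where on the path should the saddle point lie? The forecaster reasoned that nothing on C9 would steady a negative charge. It reasoned that the hydroxymethyl group on the next carbon should spread no charge, and that the gas phase would offer no help to separated charges. The step was therefore expected to cost a great deal of energy, and the saddle point was expected to come late and to look like the charged product.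

How high should the barrier be? The forecaster argued that the hydrogen would have to pass over the edge of the bond between C9 and N5, with both partial bonds expected to be bent away from their usual directions. It reasoned that overlap should be poor in such an arrangement, and that the barrier would be very high on that account. The forecaster held that the ring would give no relief, since its own bonds were expected to stay intact.

What lengths would go with this? The forecaster pictured a hydrogen roughly midway between the two atoms, with the old bond to carbon expected to be stretched and the new bond to nitrogen expected to be already close to forming.

Now the geometry of the calculation. The starting structure has C9-H9 measuring 1.09 Å at the reactant end of the path. The saddle point shows lengths of 1.13 Å for N5-H9 and 1.44 Å for C9-H9 at the transition state, and it carries a single imaginary frequency of 897i cm-1. In the product minimum the calculation gives N5-H9 measuring 1.02 Å at the product end of the path.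

How far have the two bonds changed at that point? A word on definitions: bond orders are Wiberg bond orders in the IAO basis and charges are IAO charges, at B3LYP-D3(BJ)/def2-SVP. The calculation gives a bond order of 0.57 for N5-H9 at the transition state and a bond order of 0.32 for C9-H9. As a measure of progress, on average the two forming and breaking bonds stand at 66% of their change in bond order. As for the course of the path, along the path the bonds change in one stage.

Where does the charge go? On the carbon the calculation gives a charge of -0.18 e on C9 at the reactant end of the path and then a charge of -0.36 e on C9 at the transition state. The migrating hydrogen has a charge of 0.27 e on H9.

What does the climb cost? On conventions: barriers are counted from the minimum at the reactant end of the path; unless something else is named they are given in electronic energy, in the gas phase, at M06-2X/def2-TZVP//B3LYP-D3(BJ)/def2-SVP. The calculation gives a barrier of 72.5 kcal/mol in electronic energy above the minimum at the reactant end of the path at M06-2X/def2-TZVP//B3LYP-D3(BJ)/def2-SVP in the gas phase. For the whole step it gives a reaction energy of 45.2 kcal/mol in electronic energy between the minima at the two ends of the path at M06-2X/def2-TZVP//B3LYP-D3(BJ)/def2-SVP in the gas phase.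

The guesses can now be taken one at a time. On the place of the saddle point: the blind forecast that the transition state would be late holds: the transition state is late. On the new bond to nitrogen: the blind forecast of 1.28 Å for N5-H9 at the transition state came out 0.15 Å too long, which counts as a hit. On the old bond to carbon: the forecast of 1.38 Å for C9-H9 came out 0.06 Å too short, which counts as a hit. On the height of the climb: the blind forecast of 62.0 kcal/mol for the barrier in electronic energy above the minimum at the reactant end of the path at M06-2X/def2-TZVP//B3LYP-D3(BJ)/def2-SVP in the gas phase came out 10.5 kcal/mol too low.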